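`CC(C)(C1CCCC1)[c:1]1[n:9][s:7][c:3](=O)[o:2]1`

The ring carbon C1 of the reactant carries a quaternary carbon, and that quaternary carbon bears two methyl groups and a cyclopentyl group, so the atom attached to the ring has no hydrogen. C3 carries a carbonyl oxygen outside the ring. O2, S7 and N9 carry no substituent: each is bonded to its two ring neighbours alone. The reaction as drawn is `CC(C)(C1CCCC1)[c:1]1[n:9][s:7][c:3](=O)[o:2]1>>CC(C)(C1CCCC1)[C:1]#[N+:9][S-:7].O=[C:3]=[O:2]`. The step drawn here, read from left to right, is a loss of carbon dioxide from a 1,3,4-oxathiazol-2-one to a nitrile sulfide. The reactant `CC(C)([c:1]1[n:9][s:7][c:3](=O)[o:2]1)C1CCCC1` contains a five-membered ring of two carbons, one nitrogen, one oxygen and one sulfur, and it has no formal charge. Going round the ring, C1 is bonded to O2 and N9, N9 to S7, S7 to C3, and C3 to O2, which closes the circuit. Two bonds break and none forms: C1-O2 breaks and S7-C3 breaks. The ring atoms divide into two sets, with C1, N9 and S7 on one side and C3 and O2 on the other, and the carbonyl oxygen stays with C3. Every atom of the reactant is found in one of the two products. C3 departs with its two oxygens as carbon dioxide, `O=[C:3]=[O:2]`. C3-O2 rises to a double bond. The other fragment, `CC(C)([C:1]#[N+:9][S-:7])C1CCCC1`, keeps the chain of C1, N9 and S7. C1-N9 is a triple bond in this product, N9 bears a formal positive charge and S7 a formal negative charge. S7 ends as a terminal atom with N9 as its single neighbour. C1 has three neighbours in the reactant and two in the product: the quaternary carbon and N9. C3 also goes from three neighbours to two, both of them oxygen. The quaternary carbon, with its two methyl groups and its cyclopentyl group, stays on C1 throughout, and none of its bonds is among those that change. A bond's progress is the share made of its change in Wiberg bond order from end to end of the path; the energies, electronic, in the gas phase, at B3LYP-D3(BJ)/def2-SVP, count from the minimum at the reactant end of the path. This step's barrier is 30.3 kcal/mol and its reaction energy +7.9 kcal/mol. The saddle point has C1-O2 at 2.07 Å (bond order 0.26) and S7-C3 at 2.17 Å (bond order 0.55). At the saddle point the two breaking bonds have come 62% of their way on the mean; its class, 144 steps computed alike, has a median of 62%, with eight of ten from 61% to 62%: this step lies at the upper edge of that span, within a point of its end. Halved at the median of their reaction energies, +8.4 kcal/mol, these steps show a median of 62% at the saddle points of the less uphill half and of 62% in the other half: within a point of each other: in this class the two halves do not part; this step is of the less uphill half. Three classes computed alike, in the order of their median reaction energies, each with that median and with the median of how far the bonds have come at its saddle points: 248 steps of the kind a 1,3-dipolar cycloaddition of a diazo compound to an alkyne: -44.2 kcal/mol, 26%; 56 steps of the kind a 1,3-shift of a silyl group from carbon to oxygen: -7.7 kcal/mol, 54%; this step's own class, 144 steps: +8.4 kcal/mol, 62%. Of every 100 steps of this step's class 100 have the bond in C1-O2's place further along at the saddle point, 0 the one in S7-C3's place, and in 0 the two are level or no call can be made; in this step C1-O2 is the further along. In this step's class the bonds have come within one point of the class's median in eight of ten or more of the steps: so much to allow for on a next step of the class.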